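`c1c(S(=O)(=O)N2[C@@H](C3(CC3)O[C:3]([N:2]3[CH2:8][CH2:5][CH:6]([C:7](C(O)=O)(C)C)[CH2:9][CH2:4]3)=[O:1])COC[C@H]2C2CC2)ccc(c1)Cl`

C6 carries C7, a fully substituted carbon bearing methyl groups and a carboxylic acid, and C6 keeps its own hydrogen. Straight across the ring, N2 carries the carbamate carbon C3 with its carbonyl oxygen O1. The other oxygen on C3 leads to a cyclopropane carbon, and that carbon holds a morpholine ring, which in turn bears a cyclopropyl group and, on its nitrogen, a sulfonyl link to a chlorophenyl ring. Here is the whole molecule, the same drawing for start and end: `c1c(S(=O)(=O)N2[C@@H](C3(CC3)O[C:3]([N:2]3[CH2:8][CH2:5][CH:6]([C:7](C(O)=O)(C)C)[CH2:9][CH2:4]3)=[O:1])COC[C@H]2C2CC2)ccc(c1)Cl`. The moving atoms run C9-C4-N2-C8-C5-C6, and the bond C6-C9 closes the loop. The motion is a piperidine ring leaving its chair. C4 and C8 flank N2, while C5 and C9 flank C6, and all of these are plain methylene carbons. The origin of both geometries and energies is OrbMol v2 (a neural network potential). A line drawing gives connections and leaves the fold of the ring open. Where does C7 stand at the start? What shape does the ring reach once it leaves? Does N2 stay pyramidal along the way, or does it go flat? Does the carbamate turn about N2-C3 at the top? And what does the trip cost? C7 on C6 is equatorial in the starting chair. A chair lies at the start and a twist-boat at the end. The total of the bond angles around N2 is about 355° in the chair, 359° in the transition structure and about 355° in the twist-boat. The twist about N2-C3 (zero when flat) measures about 10° in the transition structure. The potential aims to copy ωB97M-V in def2-TZVPD. Now for the energies, read at the same stations of the path. The measure is gas-phase electronic energy, from the first minimum. The climb passes over a saddle point 8.5 kcal/mol above the start. The path started from one initial conformer. The end lies 5.5 kcal/mol above the start. The twist-boat sits behind 3.0 kcal/mol for the reverse step. Other ways out of this chair, and the other chair, were not computed.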